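Start with what the drawings show, and trust nothing else yet. Each reactant is drawn as a three-membered ring: `C#C[C@H:1]1[NH:5][C@H:7]1C#N` for the ethynyl member and `C[C@H:1]1[NH:5][C@H:7]1C#N` for the methyl member. C7 bears a cyano group and H7, while C1 bears the varied group, ethynyl or methyl. In the step, H7 passes from C7 to C1: C1-H7 forms, C7-H7 breaks and C1-C7 breaks. The one change thus sits directly on an atom that gains a bond and loses another. The question is plain: what does the group on C1 do to the barrier?

The forecaster reasoned that C1 would take up H7 together with its electrons and would be electron-poor at the transition state. The forecaster pictured something of a cationic centre at C1. It thought that a methyl group would give that centre some support. It argued that the triple bond of an ethynyl group would overlap with the empty orbital forming at C1 and would give stronger support. The forecaster concluded that the ethynyl member would have the lower barrier and guessed the size of the gap.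

Unless something else is named, an energy here is an electronic energy at ωB97M-V/def2-TZVP on geometries from B3LYP-D3(BJ)/def2-SVP in the gas phase, and a barrier is counted from the minimum at the reactant end of the path. The blind forecast that the ethynyl member would have the lower barrier does not hold: the barrier in electronic energy above the minimum at the reactant end of the path at ωB97M-V/def2-TZVP//B3LYP-D3(BJ)/def2-SVP in the gas phase for the methyl member, 75.8 kcal/mol, is lower than that for the ethynyl member, 77.3 kcal/mol. As to the size, the blind forecast of 2.0 kcal/mol for the gap by which the ethynyl member would lie below the other, both barriers taken in electronic energy above the minimum at the reactant end of the path at ωB97M-V/def2-TZVP//B3LYP-D3(BJ)/def2-SVP in the gas phase, came out 3.5 kcal/mol too large. From one member to the other, the barrier in electronic energy above the minimum at the reactant end of the path at ωB97M-V/def2-TZVP//B3LYP-D3(BJ)/def2-SVP in the gas phase of the ethynyl member lies 1.5 kcal/mol above that of the methyl member.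

What has to be known next is how each transition state is built. By bond order is meant the Wiberg bond order in the IAO basis, by charge the IAO charge, at B3LYP-D3(BJ)/def2-SVP. How far along the path does each one stand? The transition state is late in both members. The varied group stands on C1, and two of the changing bonds meet at that atom: C1-H7 and C1-C7. Do these two keep pace in the ethynyl member? At the transition state of the ethynyl member, C1-H7 and C1-C7 are about equally far along. For the methyl member, the question goes to the two bonds that H7 makes and leaves. At the transition state of the methyl member, C7-H7 and C1-H7 are about equally far along. Can a broader measure separate the members? The two members are about the same in the mean share of their change in bond order that the three forming and breaking bonds have made, the charge on H7 and the synchronicity, all at the transition state.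

That leaves the two carbons of the breaking ring bond. What charge does C1 carry, the atom with the varied group? The charge on C1 at the transition state of the methyl member, -0.05 e, is more positive than that at the transition state of the ethynyl member, -0.09 e. Both charges are slightly negative, so by this measure the forecaster's picture of a partly cationic centre at C1 does not hold. And C7, the atom with the cyano group? The charge on C7 at the transition state of the ethynyl member, -0.06 e, is more positive than that at the transition state of the methyl member, -0.09 e.

Does the end of the step separate the members? The reaction energy in electronic energy between the minima at the two ends of the path at ωB97M-V/def2-TZVP//B3LYP-D3(BJ)/def2-SVP in the gas phase for the methyl member, 19.6 kcal/mol, and that for the ethynyl member, 19.8 kcal/mol, are about the same.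

A last question: how far does each barrier depend on the method behind the energy? The ethynyl member shows a barrier of 76.6 kcal/mol in electronic energy above the minimum at the reactant end of the path at B3LYP-D3(BJ)/def2-SVP in the gas phase for the ethynyl member. The methyl member shows a barrier of 76.8 kcal/mol in electronic energy above the minimum at the reactant end of the path at B3LYP-D3(BJ)/def2-SVP in the gas phase for the methyl member.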